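What could the forecaster see? It saw the two structures, the bonds that change, the level and the medium. It saw no number of the calculation. I start from the same place. The step as drawn is `C/[CH:4]=[CH:8]/[CH:7]=[CH:3]/Cl.Fc1cccc(C[CH:5]=[O:2])c1>>C[C@@H:4]1[CH:8]=[CH:7][C@H:3](Cl)[C@@H:5](Cc2cccc(F)c2)[O:2]1`. As drawn, from left to right, this step is a hetero-Diels-Alder reaction of a diene with a heterodienophile. Partner A is `C/[CH:4]=[CH:8]/[CH:7]=[CH:3]/Cl`, which bears C3, C4, C7 and C8, and partner B is `[O:2]=[CH:5]Cc1cccc(F)c1`, which bears O2 and C5.

I read the atoms off. C3 carries the chlorine and C4 carries the methyl group. These are the two ends of the four-carbon chain. C5 is the carbonyl carbon of the aldehyde and O2 is its oxygen. A methylene links C5 to the fluorinated ring. Two bonds form: C3-C5 and C4-O2. The product ring has six atoms: O2, C4, C8, C7, C3 and C5. C7-C8 rises to a double bond. C3-C7 drops to a single bond. C8-C4 drops to a single bond. C5-O2 drops to a single bond.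

I follow the forecaster's reasoning now. The forecaster reasoned that a simple aldehyde would be a weak dienophile. It thought the diene carried no strong donor, only a methyl group and a chlorine. The forecaster judged the electronic match poor. The gas phase and the lack of acid on the oxygen should push the barrier up further. It expected a climb above a typical all-carbon case.

The forecaster thought the two forming bonds would be quite unequal. It reasoned that C5 would be the electrophilic site. It mistakenly thought the conjugating chlorine lone pair would make C3 slightly more nucleophilic, though that donation goes to C7 and the far end, C4. On that premise, it took C3 to be the better partner for C5. It expected the C3-C5 contact to be tight at the saddle point. Oxygen was thought to be a poor partner for C4. It expected the C4-O2 contact to stay long there. The forecaster reasoned that a steep climb on a moderate energy release would put the saddle point midway along the path, neither early nor late.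

Now the calculation. I need one convention for the energies that come: unless the sentence names something else, read every energy as electronic energy at ωB97M-V/def2-TZVP on geometries from B3LYP-D3(BJ)/def2-SVP in the gas phase and every barrier as measured from the separated molecules. I take the climb apart before I read the final height. The calculation has a 13.6 kcal/mol barrier at B3LYP-D3(BJ)/def2-SVP in the gas phase, in electronic energy, above the separated molecules as its opening figure. Where does that energy go? The 27.4 kcal/mol of electronic energy to distort partner A, the 13.9 kcal/mol of electronic energy to distort partner B and the electronic interaction energy of -27.7 kcal/mol between them add up to the barrier of 13.6 kcal/mol in electronic energy above the separated molecules at B3LYP-D3(BJ)/def2-SVP in the gas phase. Setting the partners side by side, the electronic distortion energy of partner A at B3LYP-D3(BJ)/def2-SVP in the gas phase, 27.4 kcal/mol, is larger than that of partner B, 13.9 kcal/mol. The barrier I carry forward is a 20.2 kcal/mol barrier at ωB97M-V/def2-TZVP//B3LYP-D3(BJ)/def2-SVP in the gas phase, in electronic energy, above the separated molecules. The blind forecast of 31.0 kcal/mol for the barrier in electronic energy above the separated molecules at ωB97M-V/def2-TZVP//B3LYP-D3(BJ)/def2-SVP in the gas phase was 10.8 kcal/mol too high.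

Beyond the saddle point the step ends with a reaction energy of -30.5 kcal/mol at ωB97M-V/def2-TZVP//B3LYP-D3(BJ)/def2-SVP in the gas phase, in electronic energy, between the separate, relaxed molecules of the two sides. The path has a single stage.

Now the geometry. The transition state in question is exo, and its reacting atoms form a ring of six. I look at the carbon-carbon contact. The optimised structure has a C3-C5 distance of 2.06 Å at the transition state. The forecast of 2.05 Å for C3-C5 was 0.01 Å too short, which counts as a hit. Next comes the contact to oxygen. Here the structure shows a C4-O2 distance of 2.02 Å. The forecast of 2.40 Å for C4-O2 was 0.38 Å too long. For scale, the finished bonds stand at a C3-C5 distance of 1.53 Å at the product end of the path and a C4-O2 distance of 1.42 Å.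

I want a second measure beside distance. Here by bond order is meant the Wiberg bond order in the IAO basis, by charge the IAO charge, at B3LYP-D3(BJ)/def2-SVP. The bond order of C4-O2 at the transition state, 0.34, is smaller than that of C3-C5, 0.46. The old bonds belong in the same view. In the carbonyl I read a C5-O2 bond order of 1.44 at the transition state. Along the chain I read a C3-C7 bond order of 1.37, a C8-C4 bond order of 1.40 and a C7-C8 bond order of 1.45. Charge crosses between the partners as well. Partner A has given up 0.21 e of charge at the transition state, and partner B has taken up 0.21 e of charge at the transition state.

How far have the new bonds come? C3-C5 has covered 47% of the way to its product bond order at the transition state, and C4-O2 has covered 36% of the way to its product bond order. On average the two forming bonds stand at 42% of their change in bond order. The calculation also reports a synchronicity of 0.87 at the transition state. That leaves the place of the saddle point on the path. The blind forecast that the transition state would be central holds: this is a central transition state.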